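A: Start from what is drawn. The reactant is `C[CH:2]1[CH2:3][CH:5]2C[CH:6]1[N:9]=[N:1]2`, a bicyclic skeleton with an azo bridge. C5 and C6 are the two bridgeheads. Each of them carries one nitrogen of the azo unit, N1 on C5 and N9 on C6, and both are joined to the same unlabelled methylene bridge.

B: And the remaining bridge?

A: That is C2 and C3. C2 bears the methyl group and is bonded to C6. C3 is a methylene carbon and is bonded to C5.

B: The products are `C1[CH:5]=[N:1][N:9]=[CH:6]1` and `C[CH:2]=[CH2:3]`. What has to happen to get there?

A: Two bonds are cut: C6-C2 breaks and C5-C3 breaks. The two-carbon bridge leaves as propene, where C2-C3 rises to a double bond. In the ring that stays, C5-N1 rises to a double bond, C6-N9 rises to a double bond, and N9-N1 drops to a single bond.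

B: So the two breaking bonds differ by their carbon on the leaving side, one with the methyl group and one with hydrogens only. My questions are these. How are the two bonds placed relative to each other at the transition state? Where on the path does the transition state lie? How high is it?

A: Two conventions, then we walk. For the energies, energies are given in electronic energy at B3LYP-D3(BJ)/def2-SVP in the gas phase, unless something else is named, and a barrier is counted from the minimum at the reactant end of the path. For the bonds, bond orders are Wiberg bond orders in the IAO basis and charges are IAO charges.

B: Begin at the reactant end and look at the two bonds from the bridgeheads to the two-carbon bridge.

A: The calculation gives that at 3% of the stretch of the path in which the bonds change the electronic energy at B3LYP-D3(BJ)/def2-SVP in the gas phase is 9.0 kcal/mol above the minimum at the reactant end of the path, with C6-C2 at 1.75 Å (bond order 0.88), C5-C3 at 1.67 Å (0.92).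

B: Next I want the top of the path. Where is it?

A: According to the calculation, the transition state lies at 51% of the stretch of the path in which the bonds change. The verdict that goes with it: judged by how far the bond changes have come, the transition state is late.

B: And the two breaking bonds there, the one to the methyl-bearing carbon against the one to the methylene carbon?

A: The calculation finds that C6-C2 and C5-C3 are about equally far along at the transition state.

B: Is there any stop on the way, or is it a single passage?

A: In the calculation the path runs in one stage.

B: Now the height.

A: The calculation gives a barrier of 43.2 kcal/mol in electronic energy above the minimum at the reactant end of the path at B3LYP-D3(BJ)/def2-SVP in the gas phase. On the same geometries a second treatment gives a barrier of 50.0 kcal/mol in electronic energy above the minimum at the reactant end of the path at ωB97M-V/def2-TZVP//B3LYP-D3(BJ)/def2-SVP in the gas phase.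

B: Then go past the top, toward the product end. What is there to look at is the separation between propene and the five-membered ring, again through the two bridgehead contacts.

A: The calculation finds that at 96% of the stretch of the path in which the bonds change the electronic energy at B3LYP-D3(BJ)/def2-SVP in the gas phase is 31.7 kcal/mol above the minimum at the reactant end of the path, with C6-C2 at 2.68 Å (bond order 0.05), C5-C3 at 2.62 Å (0.06).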